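Which carbon of this ring alkene ends up on the oxygen of nitrous oxide, and which on the nitrogen?

Let us begin with the drawings, because a good deal can be read straight off them. The two molecules are `[N-:2]=[N+:4]=[O:3]` and `CC(C)C[C:9]1=[CH:8]CCC1`. In the first, N2 and O3 are the two end atoms, with N4 between them. In the second, the double bond joins C9 and C8 in a ring of five carbons. C9 bears the isobutyl group and a ring methylene, while C8 bears a hydrogen and a ring methylene.

The two ends of the first molecule have to join the two alkene carbons, and there are two ways of pairing them. On the isobutyl-bearing carbon at oxygen path, O3-C9 forms and N2-C8 forms, giving `CC(C)C[C@:9]12CCC[C@H:8]1[N:2]=[N:4][O:3]2`. On the isobutyl-bearing carbon at nitrogen path, O3-C8 forms and N2-C9 forms, giving `CC(C)C[C@@:9]12CCC[C@@H:8]1[O:3][N:4]=[N:2]2`. Each product has the same kinds of change: C9-C8 drops to a single bond, and O3-N4 drops to a single bond. At the transition state of each path, the reacting atoms form a ring of five atoms.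

Now, what might one foresee from the structures alone? The forecaster reasoned that the filled pi orbital of the alkene should feed the empty orbital of nitrous oxide. The forecaster argued that this empty orbital should be weighted most heavily on the oxygen end, which is probably mistaken: of the two ends, the terminal nitrogen has the larger share. The forecaster reasoned that alkyl substitution should give C8 the larger share of the nucleophilic density. The forecaster thought that any positive charge should be best stabilised at the tertiary carbon C9. The forecaster took the oxygen as electrophilic and the terminal nitrogen as nucleophilic, probably the wrong way round, and reasoned that the oxygen should therefore bond to C8 and the terminal nitrogen to C9. The forecaster expected that the isobutyl-bearing carbon at nitrogen path would have the lower barrier.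

Unless something else is named, barriers are counted from the separated molecules and given in electronic energy, in the gas phase, at ωB97M-V/def2-TZVP//B3LYP-D3(BJ)/def2-SVP. On the two barriers, the blind forecast that the isobutyl-bearing carbon at nitrogen path would have the lower barrier does not hold: the barrier in electronic energy above the separated molecules at ωB97M-V/def2-TZVP//B3LYP-D3(BJ)/def2-SVP in the gas phase on the isobutyl-bearing carbon at nitrogen path, 26.7 kcal/mol, and that on the isobutyl-bearing carbon at oxygen path, 25.9 kcal/mol, are about the same.

So let us put the gap plainly. The barrier in electronic energy above the separated molecules at ωB97M-V/def2-TZVP//B3LYP-D3(BJ)/def2-SVP in the gas phase of the isobutyl-bearing carbon at oxygen path and that of the isobutyl-bearing carbon at nitrogen path lie 0.8 kcal/mol apart, which counts as about the same. The isobutyl-bearing carbon at oxygen path and the isobutyl-bearing carbon at nitrogen path lie too close to name a winner.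

What do the two transition states look like? By bond order is meant the Wiberg bond order in the IAO basis, by charge the IAO charge, at B3LYP-D3(BJ)/def2-SVP. The transition state is early in both paths, and the two paths are about the same in the mean share of their change in bond order that the two forming bonds have made, the charge on O3 and the charge on N2, all at the transition state.

Where the two paths part is in their synchronicity: The synchronicity at the transition state of the isobutyl-bearing carbon at nitrogen path, 0.89, is larger than that at the transition state of the isobutyl-bearing carbon at oxygen path, 0.83.

Next, look at the two alkene carbons, C9 and C8. One path has 0.09 e on C9 at the transition state of the isobutyl-bearing carbon at oxygen path and -0.13 e on C8. The other has 0.03 e on C9 at the transition state of the isobutyl-bearing carbon at nitrogen path and -0.07 e on C8.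

Beyond the transition states stand the two products, and the reaction energy in electronic energy between the separate, relaxed molecules of the two sides at ωB97M-V/def2-TZVP//B3LYP-D3(BJ)/def2-SVP in the gas phase on the isobutyl-bearing carbon at nitrogen path, -15.7 kcal/mol, and that on the isobutyl-bearing carbon at oxygen path, -16.6 kcal/mol, are about the same.

The same two transition states carry a second pair of barriers as well, and here the barrier in electronic energy above the separated molecules at B3LYP-D3(BJ)/def2-SVP in the gas phase on the isobutyl-bearing carbon at nitrogen path, 21.4 kcal/mol, is higher than that on the isobutyl-bearing carbon at oxygen path, 20.3 kcal/mol.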